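`CCO[C:5]([CH2:3][O:1][CH:7]=[CH2:2])=[CH2:8]`

Student: I have two rearrangements that differ only in the group on C5, ethoxy in one and hydroxymethyl in the other; what does that one group change?

Tutor: Which feature of the transition state goes with the barrier in this pair? Begin with the structures. The ethoxy member reacts as `CCO[C:5]([CH2:3][O:1][CH:7]=[CH2:2])=[CH2:8]>>CCO[C:5](=[CH2:3])[CH2:8][CH2:2][CH:7]=[O:1]`, and the hydroxymethyl member as `OC[C:5]([CH2:3][O:1][CH:7]=[CH2:2])=[CH2:8]>>OC[C:5](=[CH2:3])[CH2:8][CH2:2][CH:7]=[O:1]`. Follow the labels in either one: C2-C8 forms, O1-C3 breaks, C7-O1 rises to a double bond, C3-C5 rises to a double bond, and C2-C7 and C5-C8 each drop to a single bond. The reacting atoms form a ring of six atoms, a boat in both members.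

The group that varies stands on C5, an atom of that ring. C5 keeps its three neighbours, and it is joined directly to C3 and to C8, the two carbons where the breaking bond and the forming bond sit. Three things are open. Does the change on C5 touch the barrier at all? Does it touch the breaking bond, the forming bond, or both? And does it show up in the charges on C3 and C8?

Take the barrier. One convention covers the energies: unless something else is named, an energy here is an electronic energy at ωB97M-V/def2-TZVP on geometries from B3LYP-D3(BJ)/def2-SVP in the gas phase, and a barrier is counted from the reactant at its lowest located minimum. In the calculation, going from the hydroxymethyl member to the ethoxy member raises the barrier in electronic energy above the reactant at its lowest located minimum at ωB97M-V/def2-TZVP//B3LYP-D3(BJ)/def2-SVP in the gas phase by 4.1 kcal/mol, from 36.8 kcal/mol to 40.9 kcal/mol.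

Now look inside each transition state, with a word on the quantities: charges are IAO charges and bond orders are Wiberg bond orders in the IAO basis, at B3LYP-D3(BJ)/def2-SVP. C3 is bonded to C5. The next bond to ask about is O1-C3. In the optimised structures, O1-C3 at the transition state of the hydroxymethyl member, 1.99 Å, is longer than that bond at the transition state of the ethoxy member, 1.94 Å. Then the other side of the ring: C8 is bonded to C5 as well, and C2-C8 is the new bond there. For this bond and two of the reacting atoms, the two members are about the same in the C2-C8 distance, the charge on C2 and the charge on O1, all at the transition state.

Which of the two bonds has come further in each member? O1-C3 is further along than C2-C8 at the transition state of the ethoxy member, and O1-C3 is further along than C2-C8 at the transition state of the hydroxymethyl member. As for where each stands on the path, the transition state is central in both members. At the end of the step, the reaction energy in electronic energy between the separate, relaxed molecules of the two sides at ωB97M-V/def2-TZVP//B3LYP-D3(BJ)/def2-SVP in the gas phase for the hydroxymethyl member, -19.1 kcal/mol, and that for the ethoxy member, -18.9 kcal/mol, are about the same.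

Now the two carbons joined to C5, starting with the one that receives the new bond. At C8, the charge on C8 at the transition state of the hydroxymethyl member, -0.22 e, is more positive than that at the transition state of the ethoxy member, -0.26 e. At the carbon that parts from O1, the charge on C3 at the transition state of the hydroxymethyl member, -0.12 e, is more positive than that at the transition state of the ethoxy member, -0.17 e. Does the barrier go along with the charge on C3 in this pair?

In this pair the lower barrier in electronic energy above the reactant at its lowest located minimum at ωB97M-V/def2-TZVP//B3LYP-D3(BJ)/def2-SVP in the gas phase goes with the less negative charge on C3 at the transition state.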